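The thought that comes at once on seeing these structures is of a cyclic shift: `Fc1c(F)c(F)c(/[CH:7]=[CH:9]/[CH2:8][S:3][C:1]#[N:6])c(F)c1F>>Fc1c(F)c(F)c([C@@H:7]([N:6]=[C:1]=[S:3])[CH:9]=[CH2:8])c(F)c1F`. The step drawn here, read from left to right, is a [3,3]-sigmatropic rearrangement of an allylic cyanate or thiocyanate to an isocyanate or isothiocyanate. Six atoms make up the reacting chain, running from N6 through C1 and S3 to C8, C9 and C7. In the drawing, S3-C8 breaks and N6-C7 forms, C9-C7 drops to a single bond, N6-C1 drops from a triple to a double bond, and C8-C9 and C1-S3 each rise to a double bond. The pentafluorophenyl ring stands on C7 on both sides of the arrow.

The forecaster reasoned that conjugation between the alkene and the ring would stabilise the reactant. It reasoned that this conjugation would be lost in the product. The forecaster argued that the preference of the sulfur-carbon-nitrogen unit to bind through nitrogen should roughly compensate for that loss. The step should then be close to thermoneutral. The barrier should be set mostly by the pericyclic reorganisation and by the cost of giving up conjugation. A further cost was expected from forming a bond at a now secondary benzylic carbon. The forecaster judged that the electron-poor ring should not lower the barrier because it would disfavour cationic character on the allyl fragment. For the geometry, the forecaster pictured a loose transition state. The soft carbon-sulfur bond was expected to be strongly stretched. The carbon-nitrogen bond was expected to remain quite long. The forecaster concluded that the transition state should stand in the middle of the path because the step should be roughly thermoneutral and both bond changes partly developed.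

The breaking bond comes into view with the reactant, which has S3-C8 measuring 1.88 Å at the reactant end of the path. The optimised transition state has S3-C8 measuring 2.79 Å at the transition state. The forecast of 2.55 Å for S3-C8 came out 0.24 Å too short. The new bond can be read from the product, which has N6-C7 measuring 1.44 Å at the product end of the path, and from the transition state, which has N6-C7 measuring 2.10 Å at the transition state. The forecast of 2.20 Å for N6-C7 came out 0.10 Å too long, which counts as a hit.

For what comes next on bonds and atoms, bond orders are Wiberg bond orders in the IAO basis and charges are IAO charges, at B3LYP-D3(BJ)/def2-SVP. The two bonds drawn as forming and breaking appear as N6-C7 with a bond order of 0.33 at the transition state and S3-C8 with a bond order of 0.22. The sulfur-carbon-nitrogen unit shows C1-S3 with a bond order of 1.58 and N6-C1 with a bond order of 2.34. The allyl part shows C8-C9 with a bond order of 1.65 and C9-C7 with a bond order of 1.30. Turning to the atoms at the two ends of the unit, the calculation has S3 with a charge of 0.23 e at the reactant end of the path and S3 with a charge of -0.01 e at the transition state. Its nitrogen end has N6 with a charge of -0.23 e at the reactant end of the path and N6 with a charge of -0.33 e at the transition state.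

How far has each bond come? N6-C7 has made 34% of its change in bond order, while S3-C8 has made 77% of its change in bond order. The two forming and breaking bonds have made 55% of their change in bond order on average. As to its place on the path, the blind forecast that the transition state would be central holds: the transition state is central. The path runs in one stage, and along the path S3-C8 changes before N6-C7.

The energies remain, and the level is ωB97M-V/def2-TZVP//B3LYP-D3(BJ)/def2-SVP in the gas phase, the energies are given in free energy (harmonic, 1 M) and a barrier is counted from the minimum at the reactant end of the path, unless something else is named. For the step as a whole the calculation has a reaction energy that comes to 1.5 kcal/mol between the minima at the two ends of the path, in free energy (harmonic, 1 M) at ωB97M-V/def2-TZVP//B3LYP-D3(BJ)/def2-SVP in the gas phase. The question of the medium can be taken up next. At B3LYP-D3(BJ)/def2-SVP, in electronic energy, the SMD (solvation model based on density) continuum model of toluene in place of the gas phase moves the barrier, counted from the reactant at its lowest located minimum, by 0.0 kcal/mol: the two values count as about the same. Likewise, at B3LYP-D3(BJ)/def2-SVP, in electronic energy, the SMD (solvation model based on density) continuum model of acetonitrile in place of the gas phase moves the barrier, counted from the reactant at its lowest located minimum, by 0.1 kcal/mol: the two values count as about the same. How high is the climb across the levels? The barrier in free energy (harmonic, 1 M) above the minimum at the reactant end of the path in the gas phase, always with the saddle point and the minima on both sides as optimised at B3LYP-D3(BJ)/def2-SVP, comes to 19.4 kcal/mol at B3LYP-D3(BJ)/def2-SVP, 18.9 kcal/mol at B3LYP-D3(BJ)/6-31G(d), 26.9 kcal/mol at M06-2X/6-31G(d), 28.2 kcal/mol at ωB97X-D/def2-TZVP and 28.1 kcal/mol at ωB97M-V/def2-TZVP. The blind forecast of 29.0 kcal/mol for the barrier in free energy (harmonic, 1 M) above the minimum at the reactant end of the path at ωB97M-V/def2-TZVP//B3LYP-D3(BJ)/def2-SVP in the gas phase came out 0.9 kcal/mol too high, which counts as a hit.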